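`CS[C:1](=[S:6])[O:4][CH2:9][C@@H:3](C)C(=O)N(C)C`

C1 carries a methylthio group, a doubly bonded sulfur S6 and the oxygen O4. O4 leads to the methylene carbon C9, and next to C9 sits C3, which bears H3, a methyl group and the dimethylamide group. The step as drawn is `CS[C:1](=[S:6])[O:4][CH2:9][C@@H:3](C)C(=O)N(C)C>>CS[C:1]([SH:6])=[O:4].CN(C)C(=O)[C:3](C)=[CH2:9]`. As drawn, from left to right, this step is a Chugaev elimination.

Reading the drawing, H3-S6 forms while H3-C3 breaks and C9-O4 breaks. C3-C9 rises to a double bond, O4-C1 rises to a double bond and C1-S6 drops to a single bond. The reacting atoms form a ring of six atoms at the transition state. One molecule goes in and two come out.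

The forecaster reasoned that the amide carbonyl would make H3 more acidic. It reasoned that the developing double bond between C3 and C9 would conjugate with that carbonyl. It expected the transition state to gain from both effects. The forecaster expected a barrier below that of an unactivated substrate of this kind. For the overall balance, the forecaster reasoned that one molecule would give two and that a strong carbon-oxygen bond would be lost. It thought the new carbon-oxygen double bond and the conjugated alkene would repay part of that cost. It expected the products to lie above the reactant in electronic energy.

From here on, unless the sentence names something else, read every energy as electronic energy at ωB97M-V/def2-TZVP on geometries from B3LYP-D3(BJ)/def2-SVP in the gas phase and every barrier as measured from the reactant at its lowest located minimum. The calculation gives a 44.6 kcal/mol barrier in electronic energy above the reactant at its lowest located minimum at ωB97M-V/def2-TZVP//B3LYP-D3(BJ)/def2-SVP in the gas phase. The blind forecast of 33.0 kcal/mol for the barrier in electronic energy above the reactant at its lowest located minimum at ωB97M-V/def2-TZVP//B3LYP-D3(BJ)/def2-SVP in the gas phase proved 11.6 kcal/mol too low.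

A chemist planning a reaction rarely stops at the bare electronic energy, so the other kinds of energy come next. Zero-point energy brings us to a 39.9 kcal/mol barrier in electronic energy with zero-point energy above the reactant at its lowest located minimum at ωB97M-V/def2-TZVP//B3LYP-D3(BJ)/def2-SVP in the gas phase. Enthalpy comes in as a 40.0 kcal/mol barrier in enthalpy above the reactant at its lowest located minimum at ωB97M-V/def2-TZVP//B3LYP-D3(BJ)/def2-SVP in the gas phase. Free energy then appears as a 39.7 kcal/mol barrier in free energy (harmonic, 1 atm) above the reactant at its lowest located minimum at ωB97M-V/def2-TZVP//B3LYP-D3(BJ)/def2-SVP in the gas phase. With the low modes after Grimme, the entry is a 39.9 kcal/mol barrier in free energy (low modes after Grimme, 1 atm) above the reactant at its lowest located minimum at ωB97M-V/def2-TZVP//B3LYP-D3(BJ)/def2-SVP in the gas phase.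

The standard state of a free energy for dissolved molecules is the reference concentration of unit molarity at which each species is counted. On that footing the harmonic treatment gives a 39.7 kcal/mol barrier in free energy (harmonic, 1 M) above the reactant at its lowest located minimum at ωB97M-V/def2-TZVP//B3LYP-D3(BJ)/def2-SVP in the gas phase. The Grimme treatment gives a 39.9 kcal/mol barrier in free energy (low modes after Grimme, 1 M) above the reactant at its lowest located minimum at ωB97M-V/def2-TZVP//B3LYP-D3(BJ)/def2-SVP in the gas phase.

Where does the count begin? The end of the path offers a second starting point, and from there the climb comes out as a 44.6 kcal/mol barrier in electronic energy above the minimum at the reactant end of the path at ωB97M-V/def2-TZVP//B3LYP-D3(BJ)/def2-SVP in the gas phase.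

Now to where the step leads. The path ends with an 8.1 kcal/mol reaction energy in electronic energy between the minima at the two ends of the path at ωB97M-V/def2-TZVP//B3LYP-D3(BJ)/def2-SVP in the gas phase. It also shows a 7.3 kcal/mol reaction energy in electronic energy between the minima at the two ends of the path at B3LYP-D3(BJ)/def2-SVP in the gas phase. The step costs a 12.5 kcal/mol reaction energy in electronic energy between the separate, relaxed molecules of the two sides at ωB97M-V/def2-TZVP//B3LYP-D3(BJ)/def2-SVP in the gas phase. The blind forecast of 5.0 kcal/mol for the reaction energy in electronic energy between the separate, relaxed molecules of the two sides at ωB97M-V/def2-TZVP//B3LYP-D3(BJ)/def2-SVP in the gas phase proved 7.5 kcal/mol too low.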